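We begin with the drawing: `CC(C)(C)c1on[c:7]([NH:4][C:1]([C@:3]2(C)CCCN2c2ccc(C(F)(F)F)cn2)=[O:6])[cH:5]1`. We walk it from the far end. A tertiary butyl group sits on a five-membered ring holding adjacent oxygen and nitrogen; along that ring we pass C5 with its hydrogen and reach C7, which carries N4. N4 holds H4 and C1, and C1 holds O6 and C3. C3 carries a methyl group and belongs to a second five-membered ring, whose nitrogen bears a pyridine ring with a trifluoromethyl group. Our moving part is C1-N4. What happens here is a turn around the carbon-nitrogen bond in an N-aryl amide. Before the turn H4 stands on the side of O6, and after the turn C7 does. OrbMol v2 (a neural network potential) gave both geometries and energies.

The forecaster read the start as the less usual amide form, with the isoxazole ring on the same side as the crowded quaternary carbon C3. The end was judged clearly lower in energy: the ring escaped the clash with the methyl group, the pyrrolidine ring and the pyridyl group, the hydrogen on C5 could make a weak contact with O6, and H4 could reach an internal nitrogen in a hydrogen bond. The forecaster reasoned that an ordinary secondary amide already favoured that form, and that the bulky centre and the hydrogen bond added to the preference. The forecaster traced the barrier to breaking the conjugation between the N4 lone pair and the carbonyl, and thought the electron-poor isoxazole ring, already competing for that lone pair, weakened the partial double bond of C1-N4. The forecaster also judged that the strained start cut the climb further, as it was measured from the higher minimum. At the saddle point the forecaster pictured N4 pyramidalising and C1-N4 stretching to a single-bond value, with the crowding at C1 nudging it a little further.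

The scale is gas-phase electronic energy, from the starting minimum. We find a saddle point 8.6 kcal/mol above the start and a return barrier of 17.6 kcal/mol. The path began from a single starting conformer. The end lies 9.0 kcal/mol below the start. The potential was built to copy ωB97M-V in def2-TZVPD. The guess for the barrier, 13.0 kcal/mol, lay 4.4 kcal/mol too high. The guess of -6.0 kcal/mol for end minus start came out 3.0 kcal/mol too high.

Where does the axis go? C1-N4 moves from 1.38 Å through 1.45 Å at the saddle point to 1.37 Å. The guess of 1.45 Å for the axis at the transition state met the computed value.

How far do the two torsions travel? At the saddle point the torsion angle O6-C1-N4-H4 comes to 60°; it is about 10° before the turn and about 175° after the turn. The dihedral angle O6-C1-N4-C7 reads -68° at the saddle, against about -170° before the turn and about 5° after the turn. At the saddle point both groups on N4 lean toward O6, one on each face of the carbonyl plane. Before the turn the sum of the three bond angles at N4 is 360°, at the saddle point about 335°, after the turn 359°. At the transition state C1-C3 is 1.54 Å; it is 1.55 Å before the turn and 1.54 Å after the turn.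

What does the ring on N4 do meanwhile? A turn about C7-N4 comes with the motion. At the saddle point the twist about C7-N4 (zero when flat) comes to about 45°; it is about 60° before the turn and about 10° after the turn. Only one of the two ways over the top was calculated.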